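For the step `C/[C:2](N)=[C:6](/O)[N:4]=[CH2:8]>>C[C@:2]1(N)[CH2:8][N:4]=[C:6]1O`, which bonds between C2, C6, N4 and C8 have to be made and broken, and what does its barrier at two kinds of calculation say for a next step of its class? What changes in this step is this: a carbon-carbon bond forms, a carbon-nitrogen single bond becomes a double bond, a carbon-carbon double bond becomes a single bond and a carbon-nitrogen double bond becomes a single bond; the class of this step holds steps that start from one molecule, taken from a public data set and computed anew, that share one pattern of such changes with it. The class takes in which changing bonds share an atom and leaves out all else in a structure; in size the members go up to 10 non-hydrogen atoms.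

The reactant is one open chain in which C2, C6, N4 and C8 stand in a row, with a double bond between C2 and C6, a single bond between C6 and N4, and a double bond between N4 and C8. C2 carries a methyl group and an amino group. C6 carries a hydroxyl group, which stands trans to the methyl group across the double bond as drawn. C8 is a methylene end. C2-C8 forms between the two ends of this chain. C6-C2 drops to a single bond, C6-N4 rises to a double bond and C8-N4 drops to a single bond. At the saddle point the reacting atoms form a ring of four atoms. The product has a four-membered ring with C2-C8 as its new bond: C2 is now a saturated stereocentre bearing the methyl and amino groups, C8 is a ring methylene, and the double bond runs from N4 to C6, which bears the hydroxyl group.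

The geometries come from B3LYP-D3(BJ)/def2-SVP; the barriers, electronic energies in the gas phase, count from the minimum at the reactant end of the path. 30.7 kcal/mol at B3LYP-D3(BJ)/def2-SVP, 29.1 kcal/mol at ωB97M-V/def2-TZVP: this step's barrier moves by -1.6 kcal/mol between the two. For that change the class's median is -0.8 kcal/mol over 289 steps computed alike; eight of ten lie between -3.4 kcal/mol and +0.7 kcal/mol; this step lies inside that span. The class's median move, -0.8 kcal/mol, is smaller than the allowance, so it is the allowance that counts; what carries over to a next step computed alike is the barrier at B3LYP-D3(BJ)/def2-SVP plus the class's median, with an allowance of 2.6 kcal/mol, as an estimate of the barrier at ωB97M-V/def2-TZVP: eight of ten or more of the counted steps lay inside. If nothing is added, this step's barrier at B3LYP-D3(BJ)/def2-SVP is 1.6 kcal/mol off the one at ωB97M-V/def2-TZVP; the sum with the median, 29.9 kcal/mol, is 0.8 kcal/mol off, within the allowance. This step belongs to the 289 steps counted.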